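Which bonds change between the named atoms in the step `CCCS(=O)(=O)[N:6]=[S:7](CC)[CH2:9][CH3:4]>>CCCS(=O)(=O)[NH:6][S:7]CC.[CH2:9]=[CH2:4]`, and how far is the barrier of this step corrected?

In the reactant `CCCS(=O)(=O)[N:6]=[S:7](CC)[CH2:9][CH3:4]`, the nitrogen N6 carries a propylsulfonyl group and is doubly bound to the sulfur S7, and S7 carries two ethyl groups. As drawn, from left to right, this step is a syn elimination of a sulfilimine over five centres, the nitrogen taking the beta hydrogen, giving an alkene and a sulfenamide.

One of the two ethyl groups on S7 reacts. Its methylene carbon C9 is bound to S7, and its methyl carbon C4, bound to C9, carries H4 among its three hydrogens. Both of these carbons are saturated in the reactant, with C4-C9 drawn as a single bond. N6 bears no hydrogen in the reactant, and its neighbours are S7 and the sulfonyl sulfur with its two oxygens.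

The H4-C4 bond breaks and the H4-N6 bond forms. The C9-S7 bond breaks in the same step, and C4-C9 rises to a double bond. The products are the alkene `[CH2:9]=[CH2:4]`, in which C4 and C9 each bear two hydrogens, and the sulfenamide `CCCS(=O)(=O)[NH:6][S:7]CC`, in which N6 bears the former H4 and a single bond to S7, and S7 keeps one ethyl group.

In this class one molecule passes through the saddle point; its barriers here are measured from the reactant at its lowest located minimum, at B3LYP-D3(BJ)/def2-SVP, on that level's own geometries and harmonic frequencies, the gas ideal at 1 atm, 298.15 K. To reach a free energy of activation the electronic barrier is corrected for zero-point energy, for thermal enthalpy and, through minus the temperature times its change, for entropy. This step's correction, -3.7 kcal/mol, is the barrier in free energy, 24.6 kcal/mol, less the electronic barrier, 28.3 kcal/mol. Four in five of 95 counted steps of the class show a correction from -4.2 kcal/mol to -3.1 kcal/mol, median -3.6 kcal/mol; this step's correction lies inside that range. For a further step of the class: its electronic barrier less 3.6 kcal/mol, margin 0.6 kcal/mol: enough in at least four of five counted steps. The rule's answer for this step is 24.7 kcal/mol, the calculated barrier 24.6 kcal/mol; they part by 0.1 kcal/mol: inside the margin. With the geometries unchanged, a better level, ωB97M-V/def2-TZVP, gives this step an electronic barrier of 36.2 kcal/mol.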